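On seeing the structures, the forecaster thought of one molecule that should come apart into three. The reactant is `[H]/N=C(\N)CCC=O`, and the products are `[C-]#[O+]`, `C=C` and `[H]/N=C\N`.

Which bonds must change? With labels the step is `[H]/N=[C:3](\N)[CH2:6][CH2:2][CH:1]=[O:4]>>[O+:4]#[C-:1].[CH2:2]=[CH2:6].[H]/N=[CH:3]\N`. The hydrogen H1 sits on the aldehyde carbon C1 in the reactant and on the amidine carbon C3 in the product. So C1-H1 breaks and C3-H1 forms. The carbon-carbon bonds at the outer sides of the methylene groups also go: C6-C3 breaks and C2-C1 breaks. Between the methylene carbons, C6-C2 rises to a double bond, and in the carbonyl group, C1-O4 rises to a triple bond. The atoms H1, C1, C2, C6 and C3 make up a ring of five at the saddle point.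

How high did the forecaster expect the barrier to be? The forecaster reasoned that C3 should accept the hydrogen well, and it thought that the nitrogen atoms could absorb the charge that builds up. It reasoned that C1 would give up the hydrogen readily, since the fragment left behind should be very stable. The forecaster held that losing carbon-carbon single bonds on both sides at once would be costly against what is gained in new bonding. It therefore expected a high barrier.

Where did the forecaster expect the saddle point to lie? The forecaster assumed that the whole reaction would cost electronic energy. It therefore expected a late transition state. In the forecaster's view, C1-H1 should be clearly stretched, and C6-C3 was expected to be largely broken.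

What does the geometry of the saddle point show? The calculation gives C3-H1 at 1.26 Å and C1-H1 at 1.46 Å and C6-C3 at 2.18 Å and C2-C1 at 1.81 Å at the transition state. For the hydrogen between its two carbons, C1-H1 at the transition state, 1.46 Å, is longer than C3-H1, 1.26 Å. On the carbon skeleton, C6-C3 at the transition state, 2.18 Å, is longer than C2-C1, 1.81 Å.

How far has each bond come? A word on the measures is needed here: the bond orders are of Wiberg's kind, in the IAO basis and the charges are IAO charges, at B3LYP-D3(BJ)/def2-SVP on the data set's geometries. The calculation finds that C3-H1 has made 59% of its change in bond order at the transition state, and C1-H1 has made 59% of its change in bond order. Of the carbon-carbon bonds, C6-C3 has made 60% of its change in bond order, and C2-C1 has made 37% of its change in bond order. Over the whole set, the four forming and breaking bonds have made 54% of their change in bond order on average. The bond between the methylene carbons has a C6-C2 bond order of 1.34, and the carbonyl group has a C1-O4 bond order of 2.19.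

How high is the barrier? For what comes now, energies are given in electronic energy at B3LYP-D3/TZVP in the gas phase, unless something else is named, and a barrier is counted from the reactant as the data set optimised it on its own. The energies are the RGD1 data set's own, at B3LYP-D3/TZVP; the set assigned the saddle point to this reaction with a trained classifier and reports no path followed from it at a DFT level; bond orders and charges are ours, at B3LYP-D3(BJ)/def2-SVP on the data set's geometries. The calculation gives a barrier of 83.5 kcal/mol in electronic energy at B3LYP-D3/TZVP in the gas phase (above the reactant as the data set optimised it on its own).

What does the fragmentation cost overall? The calculation gives a reaction energy of 33.3 kcal/mol in electronic energy at B3LYP-D3/TZVP in the gas phase (between the molecules of the two sides, each as the data set optimised it on its own). For the back reaction of the three fragments it gives a 50.3 kcal/mol reverse barrier in electronic energy at B3LYP-D3/TZVP in the gas phase (above the separate products, each as the data set optimised it on its own).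

What became of each guess? On the height: the blind forecast of 58.0 kcal/mol for the barrier in electronic energy at B3LYP-D3/TZVP in the gas phase (above the reactant as the data set optimised it on its own) came out 25.5 kcal/mol too low. On the place of the saddle point between the two sides: the blind forecast that the transition state would be late does not hold: the saddle point is central. On the bond that gives up the hydrogen: the blind forecast of 1.40 Å for C1-H1 at the transition state came out 0.06 Å too short, which counts as a hit. On the carbon-carbon bond at the amidine carbon: the forecast of 2.15 Å for C6-C3 came out 0.03 Å too short, which counts as a hit.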